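Student: When someone quotes the barrier of this step, which number do they actually mean?

Tutor: Start with the bonds. In `CCC[C:3]#[N+:8][S-:7].CC/[CH:9]=[N:6]/C>>CCC[C:3]1=[N:8][S:7][N:6](C)[C@H:9]1CC`, two bonds have to be made, C3-C9 and S7-N6, and none has to break outright. C9-N6 drops to a single bond, and C3-N8, drawn triple on the left, is drawn double on the right. The product as drawn holds a five-membered ring of two carbon, two nitrogen and one sulfur atom. The step drawn here, read from left to right, is a 1,3-dipolar cycloaddition of a nitrile sulfide to an imine. This way round is one of two ways in which these two partners could add; calculation alone does not settle which way such partners take in an experiment.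

How high is the saddle point between these two ends? Does its height stay the same when we change the kind of energy, or the level of theory? Let us take those questions in turn, beginning with a fixed convention. What follows is electronic energy at ωB97M-V/def2-TZVP on geometries from B3LYP-D3(BJ)/def2-SVP in the gas phase, with each barrier counted from the separated molecules, wherever nothing else is named.

Our starting figure is a barrier of 18.1 kcal/mol above the separated molecules, in electronic energy at ωB97M-V/def2-TZVP//B3LYP-D3(BJ)/def2-SVP in the gas phase. The next kind of energy brings a barrier of 18.9 kcal/mol above the separated molecules, in electronic energy with zero-point energy at ωB97M-V/def2-TZVP//B3LYP-D3(BJ)/def2-SVP in the gas phase. With enthalpy comes a barrier of 18.5 kcal/mol above the separated molecules, in enthalpy at ωB97M-V/def2-TZVP//B3LYP-D3(BJ)/def2-SVP in the gas phase. Moving on to free energy, the calculation reaches a barrier of 30.7 kcal/mol above the separated molecules, in free energy (harmonic, 1 atm) at ωB97M-V/def2-TZVP//B3LYP-D3(BJ)/def2-SVP in the gas phase.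

The treatment of low modes after Grimme gives each vibration an entropy between that of a harmonic oscillator and that of a free rotor, closer to the rotor the softer the vibration, while zero-point energy and enthalpy stay harmonic. With that treatment in place, the saddle point stands at a barrier of 32.0 kcal/mol above the separated molecules, in free energy (low modes after Grimme, 1 atm) at ωB97M-V/def2-TZVP//B3LYP-D3(BJ)/def2-SVP in the gas phase. The standard state is the last choice on this road, and the harmonic treatment there carries a barrier of 28.9 kcal/mol above the separated molecules, in free energy (harmonic, 1 M) at ωB97M-V/def2-TZVP//B3LYP-D3(BJ)/def2-SVP in the gas phase. The low-mode treatment carries a barrier of 30.1 kcal/mol above the separated molecules, in free energy (low modes after Grimme, 1 M) at ωB97M-V/def2-TZVP//B3LYP-D3(BJ)/def2-SVP in the gas phase.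

What of the level of theory, with the structures left alone? With the saddle point and the minima on both sides kept as optimised at B3LYP-D3(BJ)/def2-SVP, the barrier in electronic energy above the separated molecules in the gas phase comes to 12.6 kcal/mol at B3LYP-D3(BJ)/def2-SVP, 13.2 kcal/mol at B3LYP-D3(BJ)/6-31G(d), 11.9 kcal/mol at PBE0-D3(BJ)/def2-SVP, 14.2 kcal/mol at PBE0-D3(BJ)/def2-TZVP and 18.1 kcal/mol at ωB97M-V/def2-TZVP. Each alternative level can also be held against the geometry's own level, one at a time. Set against B3LYP-D3(BJ)/def2-SVP, B3LYP-D3(BJ)/6-31G(d)//B3LYP-D3(BJ)/def2-SVP moves the barrier, counted from the separated molecules, by 0.6 kcal/mol: the two values count as about the same; both barriers are in electronic energy in the gas phase. Next, set against B3LYP-D3(BJ)/def2-SVP, PBE0-D3(BJ)/def2-SVP//B3LYP-D3(BJ)/def2-SVP moves the barrier, counted from the separated molecules, by 0.7 kcal/mol: the two values count as about the same; both barriers are in electronic energy in the gas phase. Last, set against B3LYP-D3(BJ)/def2-SVP, PBE0-D3(BJ)/def2-TZVP//B3LYP-D3(BJ)/def2-SVP raises the barrier, counted from the separated molecules, by 1.6 kcal/mol; both barriers are in electronic energy in the gas phase.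

Where does the step lead? The step shows a -23.1 kcal/mol reaction energy between the minima at the two ends of the path, in electronic energy at B3LYP-D3(BJ)/def2-SVP in the gas phase. The calculation finds a -32.7 kcal/mol reaction energy between the minima at the two ends of the path, in electronic energy at ωB97M-V/def2-TZVP//B3LYP-D3(BJ)/def2-SVP in the gas phase.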